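Trust nothing yet but the drawing: `C[N:2]=[C:8]=NCC#N.[O:6]=[CH:4][OH:3]>>C[NH:2]/[C:8](=N/CC#N)[O:6][CH:4]=[O:3]`. On the left, N2 carries a methyl group and is doubly bonded to C8. C8 is doubly bonded on its other side to a further nitrogen, and that nitrogen carries a methylene group with a cyano group on it. In the other molecule, C4 carries one hydrogen, the doubly bonded O6 and the hydroxyl oxygen O3, and O3 holds H3. On the right, N2 holds the former H3 and the methyl group, C8 holds O6, and O3 is doubly bonded to C4. In the drawing, the methyl group and the cyano group look the same on both sides of the arrow. The step drawn here, read from left to right, is an addition of a carboxylic acid to a carbodiimide over a ring of six, giving the O-acylisourea. Two bonds form, N2-H3 and C8-O6, and one breaks, O3-H3. N2-C8 drops to a single bond, O6-C4 drops to a single bond, and C4-O3 rises to a double bond.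

From here on, the level is B3LYP-D3(BJ)/def2-SVP in the gas phase, the energies are given in electronic energy and a barrier is counted from the complex of the two partners, unless something else is named. Bond orders are Wiberg bond orders in the IAO basis.

Start with H3 and O6. On the climb, whose is H3, and how far is O6 from C8? At 26% of the stretch of the path in which the bonds change, the electronic energy at B3LYP-D3(BJ)/def2-SVP in the gas phase is 10.1 kcal/mol above the complex of the two partners, with N2-H3 at 1.52 Å (bond order 0.22), C8-O6 at 2.23 Å (0.09), O3-H3 at 1.03 Å (0.63).

Now the pass itself. Where does the transition state lie on that stretch? The transition state comes at 43% of the stretch of the path in which the bonds change. And how high does it stand? The calculation puts the climb at a barrier of 16.1 kcal/mol in electronic energy above the complex of the two partners at B3LYP-D3(BJ)/def2-SVP in the gas phase. Beside it stands a barrier of 18.6 kcal/mol in electronic energy above the complex of the two partners at ωB97M-V/def2-TZVP//B3LYP-D3(BJ)/def2-SVP in the gas phase.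

Next, the sequence. H3 is tied up in N2-H3 and O3-H3, and O6 in C8-O6. Do these bonds change together, or one after the other? Along the path O3-H3 and N2-H3 change together, and along the path O3-H3 changes before C8-O6. At the saddle point, which of C8-O6 and N2-H3 has come further? At the transition state, C8-O6 is less advanced than N2-H3. And where does each of these two bonds pass its midpoint? N2-H3 reaches half of its change at 41% of the stretch of the path in which the bonds change, and C8-O6 reaches half of its change at 60% of that stretch. How far have N2-H3, C8-O6 and O3-H3 come by the transition state, counted in bond order? The three forming and breaking bonds have made 46% of their change in bond order at the transition state, on average: by that measure (under 40% early, over 60% late) it is central; where it lies on the way, in per cent of the stretch, is another measure. The path has a single stage.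

Further along, is C8-O6 a bond yet, and has O3 let go of H3? At 74% of the stretch of the path in which the bonds change, the electronic energy at B3LYP-D3(BJ)/def2-SVP in the gas phase is 7.4 kcal/mol above the complex of the two partners, with N2-H3 at 1.03 Å (bond order 0.76), C8-O6 at 1.71 Å (0.62), O3-H3 at 1.63 Å (0.12). The point at 74% of that stretch is not the path's end: its energy stands 15.8 kcal/mol above the minimum at the product end of the path. The step comes to a -8.4 kcal/mol reaction energy in electronic energy between the minima at the two ends of the path at B3LYP-D3(BJ)/def2-SVP in the gas phase.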